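Bonds to make, reading the labels in `C[N:3]=[N+:1]=[N-:9].C[C:6]#[C:4]C1CCC1>>C[n:3]1[n:1][n:9][c:4](C2CCC2)[c:6]1C`: N3-C6 and N9-C4. No bond is drawn as cut outright: N3, N1 and N9 stay linked in a chain, and C4 and C6 stay neighbours.

The step drawn here, read from left to right, is a 1,3-dipolar cycloaddition of an azide to an alkyne.

Now the atoms one by one. In the azide `C[N:3]=[N+:1]=[N-:9]` a methyl group sits on N3, N1 is the central nitrogen with the formal plus charge, and N9 is the terminal nitrogen with the formal minus charge. In the alkyne `C[C:6]#[C:4]C1CCC1` C6 carries a methyl group, C4 carries a cyclobutyl ring, four-membered as drawn, and C6-C4 is the triple bond. The drawing fixes the pairing: N3 goes with C6, the methyl-bearing carbon, and N9 goes with C4, the ring-bearing carbon. N1 gets no new bond and stays between N3 and N9. The product `C[n:3]1[n:1][n:9][c:4](C2CCC2)[c:6]1C` has a five-membered ring; reading round it gives N3, N1, N9, C4, C6 and back to N3. The methyl groups stay on N3 and C6, which are now neighbours, the cyclobutyl ring stays on C4, and the product carries no formal charges.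

Three things are open: how high the step climbs, where its transition state lies, and how far the forming bonds have come there.

Conventions for these notes: unless something else is named, an energy here is an electronic energy at B3LYP-D3(BJ)/def2-SVP in the gas phase and a barrier is counted from the complex of the two partners. Also, bond orders are Wiberg bond orders in the IAO basis.

On the path itself, the distances to watch are N3 to C6 and N9 to C4. The point at 4% of the stretch of the path in which the bonds change has an electronic energy at B3LYP-D3(BJ)/def2-SVP in the gas phase of 16.1 kcal/mol above the complex of the two partners, with 2.47 Å for N3-C6 (bond order 0.08), 2.47 Å for N9-C4 (0.08).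

Where does the transition state lie in that stretch? The transition state comes at 30% of the stretch of the path in which the bonds change.

How high does it stand? The climb comes out as a barrier of 21.4 kcal/mol in electronic energy above the complex of the two partners at B3LYP-D3(BJ)/def2-SVP in the gas phase. Next to it stands a barrier of 25.6 kcal/mol in electronic energy above the complex of the two partners at ωB97M-V/def2-TZVP//B3LYP-D3(BJ)/def2-SVP in the gas phase.

How far have the two forming bonds come there? Early or late is judged here by the bond orders: on average the two forming bonds have come 22% of their way at the transition state (early under 40%, late over 60%), which makes it early; the place on the way, in per cent of the stretch, is a second measure.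

The path has a single stage.

Back to the pairs N3 with C6 and N9 with C4. The point at 77% of the stretch of the path in which the bonds change has an electronic energy at B3LYP-D3(BJ)/def2-SVP in the gas phase of 16.7 kcal/mol below the complex of the two partners, with 1.74 Å for N3-C6 (bond order 0.87), 1.57 Å for N9-C4 (1.01).

The path goes on beyond the point at 77% of that stretch: the energy there is still 51.7 kcal/mol above the minimum at the product end of the path. The calculation gives the step a -68.4 kcal/mol reaction energy in electronic energy between the minima at the two ends of the path at B3LYP-D3(BJ)/def2-SVP in the gas phase.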